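`C[C:4](=O)[O:8]/[CH:9]=[CH:1]\[C:6](c1cccc(Cl)c1)=[O:7]`

The acetyl carbon C4 bears a methyl group and a carbonyl oxygen and is bonded to O8. O8 stands on C9, a carbon with one hydrogen, and C9 is double-bonded to C1, which also carries one hydrogen. C1 is joined to C6, the ketone carbon, which holds O7 and a meta-chlorophenyl ring. Drawn with its labels, the step is `C[C:4](=O)[O:8]/[CH:9]=[CH:1]\[C:6](c1cccc(Cl)c1)=[O:7]>>C[C:4](=O)[O:7]/[C:6](c1cccc(Cl)c1)=[CH:1]\[CH:9]=[O:8]`.

What has to change?

As drawn, from left to right, this step is a 1,5-shift of an acyl group between the two oxygens of an enol ester of a 1,3-dicarbonyl compound.

O7-C4 forms and O8-C4 breaks. C6-C1 rises to a double bond and C1-C9 drops to a single bond. C9-O8 rises to a double bond and O7-C6 drops to a single bond.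

How hard should this transfer be? The forecaster reasoned that the Z geometry of the reactant would place O7 close to C4. It expected the ketone oxygen to be a reasonable nucleophile toward an electrophilic acetyl carbon. It thought the meta chlorine would weaken the donor ability of O7 somewhat. The forecaster judged that the shift would be thermally accessible but not facile.

And the two ends of the step? The forecaster reasoned that the reactant would keep its aryl ketone conjugated with the ring and the alkene. It expected the product to trade that ketone for a less stabilized aldehyde carbonyl and to gain a trisubstituted styrene-like alkene. The forecaster concluded that these effects would roughly cancel. The lost ketone conjugation should slightly dominate and should leave the step uphill.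

How high is the barrier? Energies are given in electronic energy at ωB97M-V/def2-TZVP//B3LYP-D3(BJ)/def2-SVP in the gas phase, unless something else is named, and a barrier is counted from the reactant at its lowest located minimum. The calculation arrives at a barrier in electronic energy above the reactant at its lowest located minimum at ωB97M-V/def2-TZVP//B3LYP-D3(BJ)/def2-SVP in the gas phase that comes to 16.8 kcal/mol. The blind forecast of 34.0 kcal/mol for the barrier in electronic energy above the reactant at its lowest located minimum at ωB97M-V/def2-TZVP//B3LYP-D3(BJ)/def2-SVP in the gas phase lies 17.2 kcal/mol over the calculated value.

What do other levels give for this saddle point? On the geometries optimised at B3LYP-D3(BJ)/def2-SVP, the saddle point's and those of the minima on both sides, the barrier in electronic energy above the reactant at its lowest located minimum in the gas phase comes to 14.5 kcal/mol at B3LYP-D3(BJ)/def2-SVP, 13.6 kcal/mol at B3LYP/6-31G(d), 18.0 kcal/mol at ωB97X-D/6-311+G(d,p), 18.1 kcal/mol at ωB97X-D/def2-TZVP and 16.8 kcal/mol at ωB97M-V/def2-TZVP.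

Each of these can be set beside the level of the geometry itself. In electronic energy in the gas phase, the change from B3LYP-D3(BJ)/def2-SVP to B3LYP/6-31G(d)//B3LYP-D3(BJ)/def2-SVP moves the barrier, counted from the reactant at its lowest located minimum, by 0.9 kcal/mol, which counts as about the same. For the next level, in electronic energy in the gas phase, the change from B3LYP-D3(BJ)/def2-SVP to ωB97X-D/6-311+G(d,p)//B3LYP-D3(BJ)/def2-SVP raises the barrier, counted from the reactant at its lowest located minimum, by 3.5 kcal/mol. For the one after it, in electronic energy in the gas phase, the change from B3LYP-D3(BJ)/def2-SVP to ωB97X-D/def2-TZVP//B3LYP-D3(BJ)/def2-SVP raises the barrier, counted from the reactant at its lowest located minimum, by 3.6 kcal/mol.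

What does a continuum solvent do to the same barrier? For the first solvent, going from the gas phase to a conductor-like polarizable continuum model of acetonitrile at B3LYP-D3(BJ)/def2-SVP, in electronic energy, moves the barrier, counted from the reactant at its lowest located minimum, by 0.7 kcal/mol, which counts as about the same, and going from the gas phase to the SMD (solvation model based on density) continuum model of acetonitrile at B3LYP-D3(BJ)/def2-SVP, in electronic energy, moves the barrier, counted from the reactant at its lowest located minimum, by 0.2 kcal/mol, which counts as about the same. For the second solvent, going from the gas phase to a conductor-like polarizable continuum model of toluene at B3LYP-D3(BJ)/def2-SVP, in electronic energy, moves the barrier, counted from the reactant at its lowest located minimum, by 0.4 kcal/mol, which counts as about the same, and going from the gas phase to the SMD (solvation model based on density) continuum model of toluene at B3LYP-D3(BJ)/def2-SVP, in electronic energy, moves the barrier, counted from the reactant at its lowest located minimum, by 0.3 kcal/mol, which counts as about the same.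

Where does the step lead? The step comes with a reaction energy of 1.0 kcal/mol in electronic energy between the minima at the two ends of the path at ωB97M-V/def2-TZVP//B3LYP-D3(BJ)/def2-SVP in the gas phase. The calculation adds a reaction energy of 0.1 kcal/mol in electronic energy between the minima at the two ends of the path at B3LYP-D3(BJ)/def2-SVP in the gas phase. Next comes a reaction energy of 3.1 kcal/mol in electronic energy between the separate, relaxed molecules of the two sides at ωB97M-V/def2-TZVP//B3LYP-D3(BJ)/def2-SVP in the gas phase. The blind forecast of 3.0 kcal/mol for the reaction energy in electronic energy between the separate, relaxed molecules of the two sides at ωB97M-V/def2-TZVP//B3LYP-D3(BJ)/def2-SVP in the gas phase lies 0.1 kcal/mol under the calculated value and counts as a hit.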